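I start with what is on the page: `C[C:2]([CH:6]=[CH2:3])=[CH2:4].O=C[C:8]#[C:1]c1ccccc1>>C[C:2]1=[CH:6][CH2:3][C:8](C=O)=[C:1](c2ccccc2)[CH2:4]1`. On the left stands the diene `[CH2:3]=[CH:6][C:2](=[CH2:4])C`, and its two reacting ends are the methylene carbons C3 and C4. C4 hangs on C2, which carries the methyl group; C3 hangs on C6, which carries a hydrogen. The partner `O=C[C:8]#[C:1]c1ccccc1` is an alkyne with a different group at each end: C8 carries the aldehyde group and C1 carries the phenyl ring. The product `C[C:2]1=[CH:6][CH2:3][C:8](C=O)=[C:1](c2ccccc2)[CH2:4]1` shows how the two molecules join. Two bonds form, C3-C8 and C4-C1, so the aldehyde group ends up on the ring carbon joined to C3 and the phenyl ring on the ring carbon joined to C4. C3-C6 and C2-C4 each drop to a single bond, and C6-C2 rises to a double bond. C8-C1, a triple bond in the alkyne, is drawn as a double bond in the product. The product ring has six members, and the methyl group stays on C2.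

As drawn, from left to right, this step is a Diels-Alder reaction with an alkyne as the dienophile. Turning an acyl group about its bond to the alkyne carbon can give more than one saddle point, and only one of them is given here, so its barrier is not shown to be the lowest; a check of eight reactions of amide, aldehyde, trifluoromethyl ketone and diester alkynes (b3lyp-d3bj with def2-svp, up to five starts each) found two to four, the two lowest about the same in height on six, close on two.

The saddle point and the minima on both sides were optimised at B3LYP-D3(BJ)/def2-SVP, and every other level here is a single point on those optimised structures. At the saddle point the reacting atoms form a ring of six atoms. Anyone planning this reaction has two plain questions. How high is the barrier for this one saddle point at the level that found it? And what number does each other level give for it, with the structures left as they are?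

The setting, unless another is named: electronic energy, B3LYP-D3(BJ)/def2-SVP, the gas phase, with a barrier measured from the separated molecules. In the calculation the saddle point has a barrier that comes to 15.1 kcal/mol above the separated molecules, in electronic energy at B3LYP-D3(BJ)/def2-SVP in the gas phase. The first single point gives a barrier that comes to 25.3 kcal/mol above the separated molecules, in electronic energy at B3LYP/def2-SVP//B3LYP-D3(BJ)/def2-SVP in the gas phase. The second single point gives a barrier that comes to 13.2 kcal/mol above the separated molecules, in electronic energy at PBE0-D3(BJ)/def2-SVP//B3LYP-D3(BJ)/def2-SVP in the gas phase. The third comes out with a barrier that comes to 20.6 kcal/mol above the separated molecules, in electronic energy at M06-2X/def2-TZVP//B3LYP-D3(BJ)/def2-SVP in the gas phase.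

The calculation also sets the product against the starting pair. From the optimised minima there is a reaction energy that comes to -67.0 kcal/mol between the separate, relaxed molecules of the two sides, in electronic energy at B3LYP-D3(BJ)/def2-SVP in the gas phase. The first single point has a reaction energy that comes to -57.3 kcal/mol between the separate, relaxed molecules of the two sides, in electronic energy at B3LYP/def2-SVP//B3LYP-D3(BJ)/def2-SVP in the gas phase. The second has a reaction energy that comes to -77.6 kcal/mol between the separate, relaxed molecules of the two sides, in electronic energy at PBE0-D3(BJ)/def2-SVP//B3LYP-D3(BJ)/def2-SVP in the gas phase. The third has a reaction energy that comes to -62.9 kcal/mol between the separate, relaxed molecules of the two sides, in electronic energy at M06-2X/def2-TZVP//B3LYP-D3(BJ)/def2-SVP in the gas phase.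

Now the shifts in the barrier, each taken from the level of the optimisation, with the levels in the same order. For the first single point, from B3LYP-D3(BJ)/def2-SVP to B3LYP/def2-SVP//B3LYP-D3(BJ)/def2-SVP the barrier, counted from the separated molecules, rises by 10.2 kcal/mol; both barriers are in electronic energy in the gas phase. For the second, from B3LYP-D3(BJ)/def2-SVP to PBE0-D3(BJ)/def2-SVP//B3LYP-D3(BJ)/def2-SVP the barrier, counted from the separated molecules, falls by 1.9 kcal/mol; both barriers are in electronic energy in the gas phase. For the third, from B3LYP-D3(BJ)/def2-SVP to M06-2X/def2-TZVP//B3LYP-D3(BJ)/def2-SVP the barrier, counted from the separated molecules, rises by 5.5 kcal/mol; both barriers are in electronic energy in the gas phase.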